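Question: for the loss of molecular hydrogen from `ON=C1COC1`, how high is the barrier at each of four levels of theory when all of them use one set of optimised structures?

Answer. The bonds to be made and broken come from the labelled equation `ON=C1C[O:8][CH2:6]1>>[H][H].O/N=C1/C[O+:8]=[C-:6]1`. C6-H6a breaks and C6-H6b breaks, both at one ring carbon, and H6a-H6b forms, so the two hydrogen atoms leave as `[H][H]`. C6 is a methylene carbon of the four-membered ring of the reactant. Its neighbours in that ring are the ring oxygen O8 and the carbon that carries the oxime group. Once both hydrogens are gone, C6 keeps only these two ring neighbours. In the drawn product `O/N=C1/C[O+:8]=[C-:6]1` the bond O8-C6 rises to a double bond, with a formal positive charge on O8 and a formal negative charge on C6. The four-membered ring and the oxime group stay in place as drawn.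

At the saddle point, C6, H6a and H6b form a three-membered ring of reacting atoms, and O8-C6 is the changing bond that lies outside this ring. The saddle point and the minima on both sides of it were optimised at B3LYP-D3(BJ)/def2-SVP in the gas phase. Every other level enters as a single point on those structures.

Three things are open. How high is the barrier at the level that produced the geometries? What does each of the other levels give for it? By how much does each of them differ from the geometry's own level?

A convention for the energies is needed at this point: unless something else is named, an energy here is an electronic energy at B3LYP-D3(BJ)/def2-SVP in the gas phase, and a barrier is counted from the minimum at the reactant end of the path.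

Taking the levels one by one, the barrier in electronic energy above the minimum at the reactant end of the path in the gas phase, always with the saddle point and the minima on both sides as optimised at B3LYP-D3(BJ)/def2-SVP, comes to 87.2 kcal/mol at B3LYP-D3(BJ)/def2-SVP, 87.7 kcal/mol at B3LYP/def2-SVP, 94.9 kcal/mol at M06-2X/def2-TZVP and 92.2 kcal/mol at ωB97M-V/def2-TZVP.

The reaction energies belong to the same structures. At the geometry's own level the calculation finds a reaction energy of 78.3 kcal/mol in electronic energy between the minima at the two ends of the path at B3LYP-D3(BJ)/def2-SVP in the gas phase. The single point with the same basis set yields a reaction energy of 77.9 kcal/mol in electronic energy between the minima at the two ends of the path at B3LYP/def2-SVP//B3LYP-D3(BJ)/def2-SVP in the gas phase. Next comes a reaction energy of 79.4 kcal/mol in electronic energy between the minima at the two ends of the path at M06-2X/def2-TZVP//B3LYP-D3(BJ)/def2-SVP in the gas phase. The fourth level has a reaction energy of 77.3 kcal/mol in electronic energy between the minima at the two ends of the path at ωB97M-V/def2-TZVP//B3LYP-D3(BJ)/def2-SVP in the gas phase.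

Now the shifts of the barrier, in the same order of levels. Set against B3LYP-D3(BJ)/def2-SVP, B3LYP/def2-SVP//B3LYP-D3(BJ)/def2-SVP moves the barrier, counted from the minimum at the reactant end of the path, by 0.6 kcal/mol, which counts as about the same, both in electronic energy in the gas phase. Set against B3LYP-D3(BJ)/def2-SVP, M06-2X/def2-TZVP//B3LYP-D3(BJ)/def2-SVP raises the barrier, counted from the minimum at the reactant end of the path, by 7.7 kcal/mol, both in electronic energy in the gas phase. Set against B3LYP-D3(BJ)/def2-SVP, ωB97M-V/def2-TZVP//B3LYP-D3(BJ)/def2-SVP raises the barrier, counted from the minimum at the reactant end of the path, by 5.0 kcal/mol, both in electronic energy in the gas phase.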